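The forecaster could see the structures. It could see which bonds change, the level and the medium. It could see no computed number: no energy, no length, no charge. I start where it started, with the drawing.

The step is `Clc1ccc([CH:2]=[N+:3]=[N-:1])cc1.C/[CH:8]=[CH:5]/C=O>>C[C@H:8]1[N:1]=[N:3][C@@H:2](c2ccc(Cl)cc2)[C@@H:5]1C=O`.

The step drawn here, read from left to right, is a 1,3-dipolar cycloaddition of a diazo compound to an alkene.

Partner A is `[N-:1]=[N+:3]=[CH:2]c1ccc(Cl)cc1`, which bears N1, C2 and N3, and partner B is `C/[CH:8]=[CH:5]/C=O`, which bears C5 and C8.

I read the atoms off the drawing. C2 is the carbon end of the diazo chain. It carries one hydrogen and the chlorophenyl ring. N3 sits in the middle of the chain, and N1 is its nitrogen end. On the other molecule, C5 carries the aldehyde group and C8 carries the methyl group. C5 and C8 share the double bond.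

Two new bonds must form: C2-C5 and N1-C8. That closes a ring of five atoms: N1, N3, C2, C5 and C8. C5-C8 drops to a single bond. C2-N3 drops to a single bond as well. The methyl group, the aldehyde group and the chlorophenyl ring all stay outside the new ring. The path at hand is the s-trans one: the oxygen of the carbonyl group on C5 lies on the side of its bond to C5 away from the double bond C5-C8.

Now I retell the forecaster's reasoning. The forecaster reasoned that the diazo carbon C2 would be the nucleophilic end. It judged C8 to be the strongest acceptor site of the alkene. It concluded that a bond from C2 to C5 would mismatch the best donor site and the best acceptor site. The forecaster argued that the aryl diazo partner would be a reactive dipole and partner B a good acceptor. It expected the barrier to stay within reach despite the mismatch. The forecaster reasoned that the step would release energy, so the transition state should come early. Both forming bonds should be long there. It expected C2-C5 to be somewhat shorter than N1-C8 because it thought C2 the more nucleophilic end.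

That is the forecast. I turn to the calculation, and energies need a convention, which I fix here: unless the sentence names something else, read every energy as electronic energy at ωB97M-V/def2-TZVP on geometries from B3LYP-D3(BJ)/def2-SVP in the gas phase and every barrier as measured from the complex of the two partners.

What kind of path is it? The path runs in one stage.

How high is the transition state? With the saddle point and the minima on both sides kept as optimised at B3LYP-D3(BJ)/def2-SVP, the barrier in electronic energy above the complex of the two partners in the gas phase comes to 17.6 kcal/mol at B3LYP-D3(BJ)/def2-SVP, 16.1 kcal/mol at B3LYP-D3(BJ)/6-31G(d), 20.1 kcal/mol at M06-2X/6-311+G(d,p), 18.7 kcal/mol at M06-2X/6-31G(d) and 19.7 kcal/mol at ωB97M-V/def2-TZVP. The blind forecast of 12.5 kcal/mol for the barrier in electronic energy above the complex of the two partners at ωB97M-V/def2-TZVP//B3LYP-D3(BJ)/def2-SVP in the gas phase was 7.2 kcal/mol too low.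

Where does the path end? The calculation assigns the ring closure a reaction energy of -26.7 kcal/mol at ωB97M-V/def2-TZVP//B3LYP-D3(BJ)/def2-SVP in the gas phase, in electronic energy, between the minima at the two ends of the path.

I take the two forming bonds one at a time, beginning with the one between the two carbons. The optimised structure has C2-C5 measuring 2.27 Å at the transition state. The forecast of 2.25 Å for C2-C5 was 0.02 Å too short, which counts as a hit.

Now the nitrogen end of the ring closure. The computed geometry has N1-C8 measuring 2.10 Å. The forecast of 2.40 Å for N1-C8 was 0.30 Å too long. The forecast that C2-C5 would be shorter than N1-C8 at the transition state does not hold.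

In the product I read C2-C5 measuring 1.54 Å at the product end of the path and N1-C8 measuring 1.49 Å.

Next, the electrons. The charges are IAO charges and the bond orders are of Wiberg's kind, in the IAO basis, at B3LYP-D3(BJ)/def2-SVP. Partner A has given up 0.12 e of charge at the transition state. Partner B has taken up 0.12 e of charge at the transition state. At the diazo carbon I set two values side by side: C2 with a charge of -0.22 e at the reactant end of the path and C2 with a charge of -0.08 e at the transition state. At the carbon it attacks, the pair is C5 with a charge of -0.19 e at the reactant end of the path and C5 with a charge of -0.21 e at the transition state.

The frontier orbitals come next. Partner A has the HOMO of partner A at -5.7 eV at B3LYP-D3(BJ)/def2-SVP and the LUMO of partner A at -1.8 eV at B3LYP-D3(BJ)/def2-SVP. Partner B has the HOMO of partner B at -6.9 eV at B3LYP-D3(BJ)/def2-SVP and the LUMO of partner B at -1.7 eV at B3LYP-D3(BJ)/def2-SVP. The gap from the HOMO of partner A to the LUMO of partner B at B3LYP-D3(BJ)/def2-SVP, 4.0 eV, is smaller than the gap from the HOMO of partner B to the LUMO of partner A at B3LYP-D3(BJ)/def2-SVP, 5.1 eV.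

What does it cost to bend the two molecules into shape? The electronic distortion energy of partner A at B3LYP-D3(BJ)/def2-SVP in the gas phase, 22.4 kcal/mol, is larger than that of partner B, 8.2 kcal/mol. Once distorted, they meet with an electronic interaction energy of -20.7 kcal/mol between the two distorted partners at the transition state at B3LYP-D3(BJ)/def2-SVP in the gas phase.

The final question is how far the bonds have come. For the new bonds the calculation has a C2-C5 bond order of 0.31 at the transition state and an N1-C8 bond order of 0.39. In the old bonds I find a C2-N3 bond order of 1.26, a C5-C8 bond order of 1.43 and an N1-N3 bond order of 2.21. The structure also carries a synchronicity of 0.88 at the transition state. C2-C5 has covered 32% of the way to its product bond order at the transition state, and N1-C8 has covered 41% of the way to its product bond order. On average the two forming bonds stand at 36% of their change in bond order. The blind forecast that the transition state would be early holds: the transition state is early.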